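We start with the ring of reacting atoms at the saddle point of `Cl[c:9]1o[cH:5][cH:6][cH:2]1.O=C1C=CC(=O)[CH:8]=[C:3]1Br>>O=C1C=CC(=O)[C@@H:8]2[C@:9]3(Cl)O[C@@H:5]([CH:6]=[CH:2]3)[C@:3]12Br`: six atoms, C9, C2, C6, C5, C3 and C8. The step drawn here, read from left to right, is a Diels-Alder reaction. Let us read the left side of the board slowly. In `Cl[c:9]1[cH:2][cH:6][cH:5]o1` the chlorine is bonded to C9, which stands next to the ring oxygen, and C5 is the other carbon bonded to that oxygen. In `O=C1C=CC(=O)[C:3](Br)=[CH:8]1` the bromine is bonded to C3, and its neighbour C8 carries a hydrogen. Two bonds form, C9-C8 and C5-C3. In the drawing, C2-C6 rises to a double bond, C9-C2 drops to a single bond, C6-C5 drops to a single bond, and C8-C3 drops to a single bond. On the right, the oxygen bridges C9 and C5. The optimised saddle point is exo.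

We have that saddle point and the minima on both sides optimised at B3LYP-D3(BJ)/def2-SVP, and each further level we look at is a single point on those structures. So we put our questions on the board. How high is the barrier at the geometry's own level? What becomes of that number, and of the reaction energy, when we keep the functional and change the basis set? And what becomes of them when we keep the basis set and change the functional?

A word on our bookkeeping comes first: unless something else is named, an energy here is an electronic energy at B3LYP-D3(BJ)/def2-SVP in the gas phase and a barrier is counted from the separated molecules. At the geometry's own level, the calculation gives a 14.5 kcal/mol barrier at B3LYP-D3(BJ)/def2-SVP in the gas phase, in electronic energy, above the separated molecules. Beside it on the board we write a -7.1 kcal/mol reaction energy at B3LYP-D3(BJ)/def2-SVP in the gas phase, in electronic energy, between the separate, relaxed molecules of the two sides.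

Now we take the basis set. The entry for this change is a 14.1 kcal/mol barrier at B3LYP-D3(BJ)/6-31G(d)//B3LYP-D3(BJ)/def2-SVP in the gas phase, in electronic energy, above the separated molecules. For the whole step we write a -8.7 kcal/mol reaction energy at B3LYP-D3(BJ)/6-31G(d)//B3LYP-D3(BJ)/def2-SVP in the gas phase, in electronic energy, between the separate, relaxed molecules of the two sides. Let us set the two barriers side by side: going from B3LYP-D3(BJ)/def2-SVP to B3LYP-D3(BJ)/6-31G(d)//B3LYP-D3(BJ)/def2-SVP, in electronic energy in the gas phase, moves the barrier, counted from the separated molecules, by 0.4 kcal/mol: the two values count as about the same.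

Then we take the functional. Here the calculation arrives at a 10.5 kcal/mol barrier at PBE0-D3(BJ)/def2-SVP//B3LYP-D3(BJ)/def2-SVP in the gas phase, in electronic energy, above the separated molecules. The whole step now stands at a -15.3 kcal/mol reaction energy at PBE0-D3(BJ)/def2-SVP//B3LYP-D3(BJ)/def2-SVP in the gas phase, in electronic energy, between the separate, relaxed molecules of the two sides. Again we set the barriers side by side: going from B3LYP-D3(BJ)/def2-SVP to PBE0-D3(BJ)/def2-SVP//B3LYP-D3(BJ)/def2-SVP, in electronic energy in the gas phase, lowers the barrier, counted from the separated molecules, by 4.0 kcal/mol.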